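As drawn, the step is `CN[CH:2]=[O:5].C[O:6][N:4](C)[CH3:9]>>CN[CH:2]([OH:5])[O:6]C.C[N:4]=[CH2:9]`. C2 is a carbonyl carbon with a methylamino group and one hydrogen on it, and O5 is its oxygen. In the partner, N4 carries three groups: the methoxy group through O6, a plain methyl group, and the methyl carbon C9, which holds H9.

Reading across the arrow, O6-C2 and H9-O5 are the new bonds. C9-H9 breaks and N4-O6 breaks. C2-O5 drops to a single bond, and C9-N4 rises to a double bond. The products are `CNC(O)OC` and `C=NC`.

At the saddle point the reacting atoms form a ring of six atoms. That saddle point and the minima on both sides were optimised at B3LYP-D3(BJ)/def2-SVP. The other two levels here, M06-2X/def2-TZVP and ωB97M-V/def2-TZVP, are single points on those geometries.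

Before I quote a barrier for this step, I want it at all three levels. How high is it on the geometry's own level? What do the two single points give? How far does each stand from the first number?

Barriers are counted from the separated molecules; unless something else is named they are given in electronic energy, in the gas phase, at B3LYP-D3(BJ)/def2-SVP. The calculation gives a 45.7 kcal/mol barrier in electronic energy above the separated molecules at B3LYP-D3(BJ)/def2-SVP in the gas phase. Taking the single points in turn, the first comes to a 59.3 kcal/mol barrier in electronic energy above the separated molecules at M06-2X/def2-TZVP//B3LYP-D3(BJ)/def2-SVP in the gas phase. The second comes to a 57.0 kcal/mol barrier in electronic energy above the separated molecules at ωB97M-V/def2-TZVP//B3LYP-D3(BJ)/def2-SVP in the gas phase.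

Now the far end of the step, the products against the reactants. The optimised structures give a reaction energy of -9.5 kcal/mol in electronic energy between the separate, relaxed molecules of the two sides at B3LYP-D3(BJ)/def2-SVP in the gas phase. The first single point brings a reaction energy of -15.1 kcal/mol in electronic energy between the separate, relaxed molecules of the two sides at M06-2X/def2-TZVP//B3LYP-D3(BJ)/def2-SVP in the gas phase. The second brings a reaction energy of -13.6 kcal/mol in electronic energy between the separate, relaxed molecules of the two sides at ωB97M-V/def2-TZVP//B3LYP-D3(BJ)/def2-SVP in the gas phase.

Back to the barrier, and to the distance between the levels. Set against the geometry's own level, in electronic energy in the gas phase, the change from B3LYP-D3(BJ)/def2-SVP to M06-2X/def2-TZVP//B3LYP-D3(BJ)/def2-SVP raises the barrier, counted from the separated molecules, by 13.5 kcal/mol. For the remaining single point, in electronic energy in the gas phase, the change from B3LYP-D3(BJ)/def2-SVP to ωB97M-V/def2-TZVP//B3LYP-D3(BJ)/def2-SVP raises the barrier, counted from the separated molecules, by 11.3 kcal/mol.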